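One group is swapped, and nothing else. The alkyne `C#CCOC(=O)OC` carries a methoxycarbonyloxy group on its methylene carbon, and the alkyne `C#CCC(F)(F)F` carries a trifluoromethyl group in that same place. Each meets the same partner, `CC(C)/C=[S+]/[O-]`, with carbon, sulfur and oxygen in a row. For the methoxycarbonyloxy member the reaction as drawn is `CC(C)/[CH:2]=[S+:6]/[O-:5].COC(=O)OC[C:9]#[CH:1]>>COC(=O)OC[C:9]1=[CH:1][O:5][S:6][C@H:2]1C(C)C`, and for the trifluoromethyl member it is `CC(C)/[CH:2]=[S+:6]/[O-:5].FC(F)(F)C[C:9]#[CH:1]>>CC(C)[C@H:2]1[S:6][O:5][CH:1]=[C:9]1CC(F)(F)F`.

Reading the drawings, two bonds form: C2-C9 and O5-C1. They close a five-membered ring of C1, C9, C2, S6 and O5. C2-S6 drops to a single bond, and C9-C1 goes from a triple bond to a double bond in the ring. The swapped group stands on none of these ring atoms. It hangs on the methylene carbon attached to C9, one carbon away from an atom that gains a bond.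

That leaves three plain questions for anyone planning this pair. What does the swap do to the barrier? Does it change how the two new bonds share the work at the transition state? And where does each reaction end?

The setting, unless another is named: electronic energy, ωB97M-V/def2-TZVP//B3LYP-D3(BJ)/def2-SVP, the gas phase, with a barrier measured from the separated molecules. In the calculation, going from the trifluoromethyl member to the methoxycarbonyloxy member lowers the barrier in electronic energy above the separated molecules at ωB97M-V/def2-TZVP//B3LYP-D3(BJ)/def2-SVP in the gas phase by 1.1 kcal/mol, from 22.2 kcal/mol to 21.1 kcal/mol.

Now for the transition states, one bond at a time. The bond orders are of Wiberg's kind, in the IAO basis, at B3LYP-D3(BJ)/def2-SVP. The swapped group stands one carbon from C9, and the bond at that atom is C2-C9. How far has it come compared with O5-C1, the new bond at the other alkyne carbon? For the group carrying the carbonate, C2-C9 and O5-C1 are about equally far along at the transition state of the methoxycarbonyloxy member. Turning to the fluorinated partner, at the transition state of the trifluoromethyl member, C2-C9 and O5-C1 are about equally far along. Setting the two members side by side, the two members are about the same in the C2-C9 distance, the O5-C1 distance, the share of its change in bond order that C2-C9 has made and the share of its change in bond order that O5-C1 has made, all at the transition state. Where on the path do these saddle points stand? Here, the transition state is early in both members.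

Then the finished rings, where the reaction energy in electronic energy between the separate, relaxed molecules of the two sides at ωB97M-V/def2-TZVP//B3LYP-D3(BJ)/def2-SVP in the gas phase for the methoxycarbonyloxy member, -56.6 kcal/mol, is lower than that for the trifluoromethyl member, -54.2 kcal/mol.

Finally, back to the barrier, taken from the method that supplied the geometries: the barrier in electronic energy above the separated molecules at B3LYP-D3(BJ)/def2-SVP in the gas phase for the trifluoromethyl member, 11.6 kcal/mol, is higher than that for the methoxycarbonyloxy member, 9.7 kcal/mol.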